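Problem as set: for the rearrangement `[H]/N=[C:4](/C)[C:8](=C)/[N:1]=[C:3](/C)O>>[H]/N=[C:4](/C)[N:1]1[C:8](=C)[C:3]1(C)O`, how high is the barrier and what is the reaction energy? The convention comes with it: unless something else is named, an energy here is an electronic energy at B3LYP-D3/TZVP in the gas phase, and a barrier is counted from the reactant as the data set optimised it on its own. The RGD1 data set gives the energies, at B3LYP-D3/TZVP; ours, on the set's geometries, are the bond orders and charges, at B3LYP-D3(BJ)/def2-SVP; the set assigned the saddle point to this reaction with a trained classifier, and it reports no path followed from it at a DFT level.

Solution notes. I read the structures before anything else. In the reactant, C8 carries a terminal methylene group and has two further neighbours: C4, which bears an imine nitrogen and a methyl group, and N1. N1 is drawn doubly bonded to C3, and C3 carries a methyl and a hydroxyl group. In the product, N1, C8 and C3 make a three-membered ring, the methylene group stays on C8, and C4 hangs from N1. So the ledger is short: C3-C8 forms, C4-N1 forms, C8-C4 breaks, and C3-N1 drops to a single bond. The four reacting atoms C3, C8, C4 and N1 form a four-atom ring at the saddle point.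

What would one say without a computer? The forecaster pictured a shift of C4 between neighbouring atoms, coupled to closure of the small ring. It reasoned that closing a three-membered ring with an exocyclic double bond should be costly, and that the migrating carbon would have to sit in a bridged arrangement bonded in part to both C8 and N1. The forecaster judged that the hydroxyl and imine groups would give no electronic relief, and that C4 should be a poor migrating group. The forecaster concluded that the barrier should be high, of the kind it associated with forced skeletal rearrangements. For the geometry, it expected the ring-closing contact to be long and only partly made, since it thought that the ring would close late. The forecaster pictured C4 roughly equidistant in character between its old and its new partner, and it guessed the distance to N1 from that.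

Now the height. The calculation gives a barrier in electronic energy at B3LYP-D3/TZVP in the gas phase (above the reactant as the data set optimised it on its own) that comes to 99.6 kcal/mol. On the barrier: the blind forecast of 55.0 kcal/mol for the barrier in electronic energy at B3LYP-D3/TZVP in the gas phase (above the reactant as the data set optimised it on its own) came out 44.6 kcal/mol too low.

Next question: what does the saddle point look like? For the three bonds that form or break, the calculation gives 1.51 Å for C3-C8 and 2.00 Å for C4-N1 and 1.72 Å for C8-C4 at the transition state. On the ring-closing distance: the forecast of 2.05 Å for C3-C8 came out 0.54 Å too long. On the distance from the migrating carbon to nitrogen: the forecast of 1.95 Å for C4-N1 came out 0.05 Å too short, which counts as a hit.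

How far has each bond changed there? A note on definitions for later: bond orders are Wiberg bond orders in the IAO basis and charges are IAO charges, at B3LYP-D3(BJ)/def2-SVP on the data set's geometries. The calculation gives a C3-C8 bond order of 0.83 at the transition state and a C4-N1 bond order of 0.29. For the breaking bond it gives a C8-C4 bond order of 0.58, and for the former double bond a C3-N1 bond order of 1.08. So C4 lies further towards its old partner, C8, than in the forecaster's roughly equidistant picture. As shares of the change: C3-C8 stands at 85% of its change in bond order, and C4-N1 stands at 28% of its change in bond order. For the bond that breaks, C8-C4 stands at 42% of its change in bond order. Comparing the ring closure with the other two: at the transition state, C3-C8 is further along than C4-N1, and C3-C8 is further along than C8-C4 at the transition state. Averaged, on average the three forming and breaking bonds stand at 52% of their change in bond order at the transition state, and this is a central transition state.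

Where does the charge sit in the four-atom ring? The calculation puts -0.35 e on N1 at the transition state, next to 0.32 e on C3 and 0.29 e on C4.

Last question: the balance between the two sides. The calculation gives a reaction energy in electronic energy at B3LYP-D3/TZVP in the gas phase (between the molecules of the two sides, each as the data set optimised it on its own) that comes to 26.1 kcal/mol. For the back reaction it gives a 73.5 kcal/mol reverse barrier in electronic energy at B3LYP-D3/TZVP in the gas phase (above the product as the data set optimised it on its own).

The answer: a barrier of 99.6 kcal/mol in electronic energy at B3LYP-D3/TZVP in the gas phase (above the reactant as the data set optimised it on its own); a reaction energy of 26.1 kcal/mol in electronic energy at B3LYP-D3/TZVP in the gas phase (between the molecules of the two sides, each as the data set optimised it on its own).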